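Look at this step with me: `Clc1ccc([C:5]#[N+:4][S-:7])cc1.C[Se][CH:9]=[CH2:1]>>C[Se][C@H:9]1[S:7][N:4]=[C:5](c2ccc(Cl)cc2)[CH2:1]1`.

The step drawn here, read from left to right, is a 1,3-dipolar cycloaddition of a nitrile sulfide to an alkene.

Two new bonds have to be made here, C5-C1 and S7-C9. No bond has to break: C5-N4 drops to a double bond and C1-C9 drops to a single bond. Where do these labels sit in the molecules in front of you? Take the left-hand molecule, `[S-:7][N+:4]#[C:5]c1ccc(Cl)cc1`. Its reacting atoms form a chain of three: C5 is triply bonded to N4, and N4 is singly bonded to S7. N4 carries a formal plus charge and S7 a formal minus charge. C5 has one substituent, a phenyl ring with chlorine at the para position, and none of the bonds in that group changes.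

Now the other molecule, `[CH2:1]=[CH:9][Se]C`, which is methyl vinyl selenide. Its double bond joins C1 and C9. What sits on those two carbons? C1 is the methylene end, with two hydrogens. C9 bears one hydrogen and a selenium atom, and that selenium carries a methyl group.

Which end of the alkene meets which end of the nitrile sulfide? The labels tell you: C5-C1 joins the methylene end to the carbon of the nitrile sulfide, and S7-C9 joins the selenium-bearing carbon to its sulfur. The product, `C[Se][C@@H:9]1[CH2:1][C:5](c2ccc(Cl)cc2)=[N:4][S:7]1`, holds a new five-membered ring with no formal charges left on it. C5 keeps its aryl group, now with a double bond within the ring, and C9 is a stereocentre as drawn, bearing hydrogen, the methylselenyl group and S7.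

Both barriers count from the separated molecules, at B3LYP-D3(BJ)/def2-SVP in the gas phase, with geometries and harmonic frequencies of that level; in this class two molecules meet at the saddle point. Added here is the change in zero-point energy, the energy that a molecule's vibrations keep even at absolute zero. The barrier goes from 3.2 kcal/mol in electronic energy to 3.9 kcal/mol with zero-point energy: by +0.7 kcal/mol. Over 491 counted reactions of the class: a median of +1.0 kcal/mol, +0.7 kcal/mol to +1.3 kcal/mol for four in five. What to try on a further reaction of the class: add 1.0 kcal/mol, allow a margin of 0.3 kcal/mol; at least four cases in five stayed inside that. This reaction's own sum, 4.2 kcal/mol, misses the computed 3.9 kcal/mol by 0.3 kcal/mol: inside the margin.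

How often such an estimate holds was counted on some computed cases of the class; for further cases it may hold less often.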